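`C/[CH:1]=[C:4](/C)N.N[CH:9]=O`

The bonds that have to be made and broken join C1, C4, C9 and H9 in the reaction `C/[CH:1]=[C:4](/C)N.N[CH:9]=O>>C[C@@H:1]([C:9](N)=O)[C@H:4](C)N`. In this step, as in every member of its class, a carbon-carbon bond forms, a carbon-hydrogen bond forms, a carbon-hydrogen bond breaks and a carbon-carbon double bond becomes a single bond; the members are steps that start from two molecules, all from a public data set and recomputed here. The class takes in which changing bonds share an atom and leaves out all else in a structure; in size the members go up to 10 non-hydrogen atoms. One reactant is an enamine with a double bond between C1 and C4. C1 bears a methyl group and one hydrogen; C4 bears a methyl group and an amino group. The double bond is drawn with the two methyl groups trans to each other. The other reactant is formamide, whose carbon C9 bears an amino group, a doubly bonded oxygen and the hydrogen H9. C9-H9 breaks. H9 ends up on C4, where C4-H9 forms, and C9 ends up on C1, where C1-C9 forms. C4-C1 drops to a single bond. At the saddle point the reacting atoms C1, C4, H9 and C9 form a ring of four atoms. The product is an amide with an amino group on the chain: C1 now bears the amide group, C4 now bears the former H9, and each of the two is a stereocentre as drawn. Both barriers are electronic energies in the gas phase, counted from the separated molecules, on geometries from B3LYP-D3(BJ)/def2-SVP. +3.6 kcal/mol: by so much this step's barrier moves from B3LYP-D3(BJ)/def2-SVP, 47.8 kcal/mol, to ωB97M-V/def2-TZVP, 51.4 kcal/mol. Its class, 86 steps computed alike, has a median of +3.6 kcal/mol for that change, with eight of ten from +1.1 kcal/mol to +5.8 kcal/mol: this step lies inside that span. Take the barrier at B3LYP-D3(BJ)/def2-SVP of a next step computed alike and add the median of its class; the barrier at ωB97M-V/def2-TZVP should lie within 2.5 kcal/mol of that: the sum lay that near in eight of ten or more of the steps counted. Two distances for this step: 3.6 kcal/mol between its barriers at B3LYP-D3(BJ)/def2-SVP and at ωB97M-V/def2-TZVP as they stand, 0.0 kcal/mol once the median is added (51.4 kcal/mol): the latter is within the allowance. This step is one of the 86 steps counted.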